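A: The forecaster had the structures, the bonds that change, the level and the medium. It had no number of the calculation.

B: Show me the step.

A: `C[C@@H](c1cccc(O)c1)n1cnc2c([S@@:4]([CH2:6][CH:9]=[CH2:1])=[O:5])ncnc21>>n1([C@H](c2cccc(c2)O)C)c2ncnc(c2nc1)[S:4][O:5][CH2:1][CH:9]=[CH2:6]`

B: What can be read off the drawing?

A: In the reactant, S4 carries O5, the fused ring system and C6, with C6 joined to C9 and C9 doubly bonded to C1. In the product, C1-O5 forms and C6-S4 breaks. C9-C6 becomes a double bond, and C1-C9 and S4-O5 each fall to a single bond.

A: The drawing shows a [2,3]-sigmatropic shift of an allyl sulfoxide.

B: What did the forecaster make of the barrier?

A: The forecaster reasoned that the polarised sulfoxide bond should make O5 a good internal nucleophile. It thought the carbon-sulfur bond weak. It reasoned that the step would need no high-energy intermediate.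

B: And the ring on S4?

A: The forecaster judged that ring electron-poor. It expected the ring to weaken C6-S4 and to lower the barrier slightly. The hydroxyphenyl ethyl group on nitrogen should have almost no influence.

B: What about the geometry?

A: The forecaster expected a long C6-S4 in the transition state because it thought that bond weak. It expected C1-O5 to be long there as well.

B: Now the calculation. What stands behind its numbers?

A: The origin of both geometries and energies is a neural network potential named OrbMol v2. The barrier belongs to one starting conformer.

A: In what follows, values are gas-phase electronic energy, measured from the path's first minimum, if nothing else is said.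

B: How high is the step?

A: The calculation arrives at a barrier that comes to 21.9 kcal/mol. The blind forecast of 21.0 kcal/mol for the barrier ended up 0.9 kcal/mol too low.

B: And the energy of the product?

A: Here the step has a reaction energy that comes to -4.3 kcal/mol between the two end minima.

B: What do the bonds look like at the transition state?

A: For these numbers, GFN2-xTB provided the bond orders, of Wiberg's kind. The three-carbon chain shows C9-C6 with a bond order of 1.48 at the saddle point and C1-C9 with a bond order of 1.46. Beside them stands S4-O5 with a bond order of 1.63.

B: And the two bonds drawn as changing?

A: The saddle point has C6-S4 with a bond order of 0.36 and C1-O5 with a bond order of 0.33.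

B: Lengths, please. Take C6-S4.

A: The optimised structures have C6-S4 measuring 1.84 Å at the reactant end and C6-S4 at 2.38 Å in the transition state. The guess of 2.40 Å for C6-S4 ended up 0.02 Å too long.

B: And C1-O5?

A: The computed geometries give C1-O5 of length 1.44 Å at the end of the path and C1-O5 at 2.02 Å at the saddle point. The forecast of 2.05 Å for C1-O5 came out 0.03 Å too long. The potential imitates ωB97M-V in def2-TZVPD. The energy of the saddle point was lowered by three tenths of a kcal/mol, to agree with DFT on like steps. The sign of the gas-phase reaction energy is no guide to solution, where an allylic sulfoxide is as a rule favoured over its sulfenate, though less so with an electron-poor ring on sulfur.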